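At the reactant end of the path stand two molecules, with the reacting atoms labelled: `O=c1o[cH:3][cH:1][cH:9][cH:5]1.O=[N+]([O-])/[CH:4]=[CH:6]/C1CC1>>O=C1O[C@@H:3]2[CH:1]=[CH:9][C@H:5]1[C@@H:4]([N+](=O)[O-])[C@@H:6]2C1CC1`. As drawn, from left to right, this step is a Diels-Alder reaction of a 2-pyrone with an alkene. In the pyrone ring, C3 is bonded to the ring oxygen and C5 to the carbonyl carbon, with C1 and C9 between them. Each of these four ring carbons carries one hydrogen. In the alkene, C4 bears the nitro group and C6 the cyclopropyl group, and each of the two also carries one hydrogen.

Two new bonds form as drawn: C5-C4 and C3-C6. C4-C6 drops to a single bond, C1-C3 drops to a single bond, C5-C9 drops to a single bond, and C9-C1 rises to a double bond. The drawn product keeps the lactone as a bridge between C3 and C5, and it has defined stereocentres at C3, C4, C5 and C6. What the drawing leaves open is the height of the barrier and the place of the transition state along the path. This discussion follows one computed path from the reactant end to the product end, and its claims are confined to that path.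

Throughout, energies are given in electronic energy at B3LYP-D3(BJ)/def2-SVP in the gas phase, unless something else is named, and a barrier is counted from the complex of the two partners. Here by bond order is meant the Wiberg bond order in the IAO basis, by charge the IAO charge. On the climb, the atoms to look at are C5 with C4 and C3 with C6: at 25% of the stretch of the path in which the bonds change the electronic energy at B3LYP-D3(BJ)/def2-SVP in the gas phase is 19.9 kcal/mol above the complex of the two partners, with C5-C4 at 2.47 Å (bond order 0.12), C3-C6 at 2.37 Å (0.16).

Where does the transition state lie? In the calculation, the transition state lies at 49% of the stretch of the path in which the bonds change. How high does the path climb to reach it? The computed path has a barrier of 26.2 kcal/mol in electronic energy above the complex of the two partners at B3LYP-D3(BJ)/def2-SVP in the gas phase. Beside it stands a barrier of 27.6 kcal/mol in electronic energy above the complex of the two partners at ωB97M-V/def2-TZVP//B3LYP-D3(BJ)/def2-SVP in the gas phase. How far have the two forming bonds come at the transition state? The two forming bonds have made 42% of their change in bond order at the transition state, on average: by that measure (under 40% early, over 60% late) it is central; where it lies on the way, in per cent of the stretch, is another measure. The path runs in one stage.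

Beyond the saddle point, C5-C4 and C3-C6 are the bonds to look at: at 99% of the stretch of the path in which the bonds change the electronic energy at B3LYP-D3(BJ)/def2-SVP in the gas phase is 4.7 kcal/mol below the complex of the two partners, with C5-C4 at 1.69 Å (bond order 0.88), C3-C6 at 1.59 Å (0.94). At 99% of that stretch the path is not yet at its end: the energy there lies 8.3 kcal/mol above the minimum at the product end of the path. The calculation gives a reaction energy of -13.0 kcal/mol in electronic energy between the minima at the two ends of the path at B3LYP-D3(BJ)/def2-SVP in the gas phase. This step's reaction energy is better taken from ωB97M-V/def2-TZVP, which on the same geometries gives -21.0 kcal/mol.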